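`CC(C)(C)[N:8]=[N+:3]=[N-:7].C1[CH:1]=[CH:4]1`

Notes to self on the azide plus cyclopropene step. Two bonds form: N8-C1 and N7-C4. None breaks as drawn. The whole labelled reaction is `CC(C)(C)[N:8]=[N+:3]=[N-:7].C1[CH:1]=[CH:4]1>>CC(C)(C)[N:8]1[N:3]=[N:7][C@@H:4]2C[C@H:1]12`.

Reading the structures. The azide `CC(C)(C)[N:8]=[N+:3]=[N-:7]` carries a tert-butyl group on N8; N3 is the middle nitrogen with the formal positive charge, and N7 is the terminal nitrogen with the formal negative charge. The partner `C1[CH:1]=[CH:4]1` is a ring of three carbons whose double bond joins C1 and C4, with one methylene carbon bridging them. In the product `CC(C)(C)[N:8]1[N:3]=[N:7][C@@H:4]2C[C@H:1]12` the two ends of the azide are attached to the two alkene carbons. C1-C4 drops to a single bond. N8-N3 drops to a single bond as well. N3 and N7 are drawn with a double bond on both sides, and the formal charges are gone. The small carbon ring stays intact and shares the edge between C1 and C4 with a new ring of five atoms, so the product is bicyclic.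

At the saddle point the reacting atoms N8, N3, N7, C4 and C1 form a ring of five atoms. The geometries behind every number below, saddle point and minima alike, come from optimisation at B3LYP-D3(BJ)/def2-SVP in the gas phase; the other levels are single points on those geometries.

Questions to keep open while reading on. How high is the climb from the two free molecules to this saddle point? How much energy does closing the ring release? How does each answer depend on the level named next to it?

Convention, stated once: barriers are counted from the separated molecules; unless something else is named they are given in electronic energy, in the gas phase, at B3LYP-D3(BJ)/def2-SVP.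

Starting with the geometry's own level, the calculation finds a 9.4 kcal/mol barrier in electronic energy above the separated molecules at B3LYP-D3(BJ)/def2-SVP in the gas phase. For the whole step it comes with a reaction energy of -52.2 kcal/mol in electronic energy between the separate, relaxed molecules of the two sides at B3LYP-D3(BJ)/def2-SVP in the gas phase.

Next, same name with another basis set. On the same geometries the result is a 12.7 kcal/mol barrier in electronic energy above the separated molecules at B3LYP-D3(BJ)/def2-TZVP//B3LYP-D3(BJ)/def2-SVP in the gas phase. As for the shift, going from B3LYP-D3(BJ)/def2-SVP to B3LYP-D3(BJ)/def2-TZVP//B3LYP-D3(BJ)/def2-SVP, in electronic energy in the gas phase, raises the barrier, counted from the separated molecules, by 3.3 kcal/mol. The step itself has a reaction energy of -45.6 kcal/mol in electronic energy between the separate, relaxed molecules of the two sides at B3LYP-D3(BJ)/def2-TZVP//B3LYP-D3(BJ)/def2-SVP in the gas phase.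

Then the next level on my list. Here the saddle point stands at a 12.0 kcal/mol barrier in electronic energy above the separated molecules at PBE0-D3(BJ)/def2-TZVP//B3LYP-D3(BJ)/def2-SVP in the gas phase. Against the starting level, going from B3LYP-D3(BJ)/def2-SVP to PBE0-D3(BJ)/def2-TZVP//B3LYP-D3(BJ)/def2-SVP, in electronic energy in the gas phase, raises the barrier, counted from the separated molecules, by 2.6 kcal/mol. Product against reactants shows a reaction energy of -55.7 kcal/mol in electronic energy between the separate, relaxed molecules of the two sides at PBE0-D3(BJ)/def2-TZVP//B3LYP-D3(BJ)/def2-SVP in the gas phase.

Now the third of the other levels. I note a 14.6 kcal/mol barrier in electronic energy above the separated molecules at ωB97M-V/def2-TZVP//B3LYP-D3(BJ)/def2-SVP in the gas phase. In terms of the shift, going from B3LYP-D3(BJ)/def2-SVP to ωB97M-V/def2-TZVP//B3LYP-D3(BJ)/def2-SVP, in electronic energy in the gas phase, raises the barrier, counted from the separated molecules, by 5.1 kcal/mol. Its companion number is a reaction energy of -54.9 kcal/mol in electronic energy between the separate, relaxed molecules of the two sides at ωB97M-V/def2-TZVP//B3LYP-D3(BJ)/def2-SVP in the gas phase.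

The remaining level has a basis set of its own. The computed result is a 14.4 kcal/mol barrier in electronic energy above the separated molecules at M06-2X/6-311+G(d,p)//B3LYP-D3(BJ)/def2-SVP in the gas phase. Across the step there is a reaction energy of -54.3 kcal/mol in electronic energy between the separate, relaxed molecules of the two sides at M06-2X/6-311+G(d,p)//B3LYP-D3(BJ)/def2-SVP in the gas phase. For the record of shifts, going from B3LYP-D3(BJ)/def2-SVP to M06-2X/6-311+G(d,p)//B3LYP-D3(BJ)/def2-SVP, in electronic energy in the gas phase, raises the barrier, counted from the separated molecules, by 5.0 kcal/mol.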